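The forecaster could see the two drawn structures, the list of bonds that change, the level of theory and the medium; it saw no energy, no distance and no bond order. The reactant is `CNC(O)=C(C)C`, and the labelled reaction reads `C[C:8](C)=[C:9](O)[NH:4][CH3:3]>>C[CH:8](C)/[C:9](O)=[NH+:4]\[CH2-:3]`. C3 is the methyl carbon on the nitrogen N4. N4 is bonded to C9, which carries the hydroxyl group. C9 is doubly bonded to C8, which carries two methyl groups. In the step the hydrogen H3 moves within the molecule: C3-H3 breaks and C8-H3 forms. In the drawn product `[CH2-:3]/[NH+:4]=[C:9](/O)[CH:8](C)C` the nitrogen carries a formal positive charge, C3 carries a formal negative charge, and the double bond stands between C9 and N4. The atoms H3, C3, N4, C9 and C8 make up a ring of five in the transition state.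

The forecaster reasoned that separating charge in the gas phase should be costly. It thought that only delocalization onto the positively charged nitrogen unit would steady the negative carbon. The hydroxyl group and the two methyl groups were expected to help little. The forecaster concluded that the product should lie high above the reactant. It judged that the five-membered arrangement would add little to the cost of the transfer, so that the barrier should be set mainly by the energy of the product. From this the forecaster inferred that the transition state would look like the product. The breaking bond to C3 was expected to be well stretched, and the forming bond to C8 was expected to be fairly short. The hydrogen should then stand closer to C8 than to C3.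

The geometry comes next. The starting point for the migrating hydrogen is a C3-H3 distance of 1.11 Å at the reactant end of the path. At the saddle point the calculation gives C8-H3 at 1.36 Å and C3-H3 at 1.60 Å at the transition state, and the vibration that carries the molecule across it has a single imaginary frequency of 1362i cm-1. The end point of the transfer is a C8-H3 distance of 1.11 Å at the product end of the path. As for the course of the transfer, the path runs in one stage, and along the path C3-H3 and C8-H3 change together.

How far has each bond changed at the saddle point? For what follows, bond orders are Wiberg bond orders in the IAO basis and charges are IAO charges, at B3LYP-D3(BJ)/def2-SVP. The calculation gives a C8-H3 bond order of 0.52 at the transition state and a C3-H3 bond order of 0.40. In terms of progress, C8-H3 has covered 58% of the way to its product bond order, and C3-H3 has covered 60% of the way to its product bond order. The calculation also gives a synchronicity of 0.98 at the transition state. The skeleton of the ring shows a C3-N4 bond order of 1.09 at the transition state and a C9-C8 bond order of 1.20. The charge on the carbon that gives up the hydrogen goes from -0.26 e on C3 at the reactant end of the path to -0.43 e on C3 at the transition state.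

The remaining question is the height of the path. By convention, energies are given in electronic energy at ωB97M-V/def2-TZVP//B3LYP-D3(BJ)/def2-SVP in the gas phase, unless something else is named, and a barrier is counted from the minimum at the reactant end of the path. The calculation gives a barrier of 52.2 kcal/mol in electronic energy above the minimum at the reactant end of the path at ωB97M-V/def2-TZVP//B3LYP-D3(BJ)/def2-SVP in the gas phase. For the step as a whole it gives a reaction energy of 38.3 kcal/mol in electronic energy between the minima at the two ends of the path at ωB97M-V/def2-TZVP//B3LYP-D3(BJ)/def2-SVP in the gas phase.

The verdicts can now be taken item by item. On the barrier: the blind forecast of 52.0 kcal/mol for the barrier in electronic energy above the minimum at the reactant end of the path at ωB97M-V/def2-TZVP//B3LYP-D3(BJ)/def2-SVP in the gas phase came out 0.2 kcal/mol too low, which counts as a hit. On the forming bond: the blind forecast of 1.32 Å for C8-H3 at the transition state came out 0.04 Å too short, which counts as a hit. On the breaking bond: the forecast of 1.48 Å for C3-H3 came out 0.12 Å too short, which counts as a hit. On the position of the saddle point along the path: the blind forecast that the transition state would be late does not hold: this is a central transition state.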